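Here is the step: `[Pd+:2]([c:4]1cc(NS(=O)(c2c(C)cc(cc2)F)=O)cnc1Oc1cc2ccccc2nc1)(<-[OH:3][B-:6]([c:5]1ccc(cc1)F)(O)O)<-[P:1](C)(C)C>>[Pd:2](<-[OH:3][B:6](O)O)([c:5]1ccc(F)cc1)(<-[P:1](C)(C)C)[c:4]1c(ncc(NS(c2c(cc(cc2)F)C)(=O)=O)c1)Oc1cc2ccccc2nc1`. Begin at the far end of the aryl arm, at the quinoline ring system, which bears an ether oxygen. That oxygen leads to a pyridine ring, and the same ring carries a sulfonamide nitrogen, which runs through sulfur to a benzene ring with a methyl group and a fluorine. Walk on round the pyridine and you reach C4, the carbon that sits on Pd2. What else does the metal hold? Pd2 carries trimethylphosphine through P1, and O3, a hydroxyl oxygen of the borate, completes the drawn set. B6 carries O3, further hydroxyl groups and C5 of a fluorophenyl ring, and the drawing marks Pd2 positive and B6 negative. C5 already touches Pd2 at the start, though the drawing shows no bond between the two. What happens here is a transmetalation from boron to palladium. C5 leaves B6 for Pd2. A neural network potential named OrbMol v2 provided both energies and geometries.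

The forecaster read the start as an ion pair, a cationic palladium aryl facing a tetrahedral borate held through O3, with C5 already leaning onto the open site opposite P1. The fluorine on the migrating ring withdrew electrons only modestly, the forecaster reasoned, and the negative charge on the borate pushed electrons into C5-B6, leaving C5 nucleophilic. No ligand had to leave, and the ring of Pd2, O3, B6 and C5, though strained, was preorganised, which pointed to a low barrier, kept from negligible by that strain and by the strong donor P1 standing against the incoming aryl. At the transition state the forecaster pictured C5 as a bridging ipso carbon shared between palladium and boron, with the new bond still unfinished and the old one stretched, a fairly early to central saddle. Downhill drive came, in this thinking, from the neutralised charges, the strong palladium-aryl bond and the relaxation of boron to boric acid. Against that stood the weak donor held through O3 and the new aryl placed opposite the phosphine, an unfavourable pairing, yet the forecaster still judged the step clearly downhill.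

What did the calculation find? Gas-phase electronic energy is meant, counted from the first minimum. It places a saddle point 8.6 kcal/mol above the start. The barrier comes from a single initial conformer. On the barrier the forecaster said 10.0 kcal/mol, which is 1.4 kcal/mol too high. Counted from the start, the final form is 5.4 kcal/mol lower. That leaves 14.0 kcal/mol for the reverse step. The guess of -14.0 kcal/mol for end minus start was 8.6 kcal/mol too low. The potential mimics ωB97M-V in def2-TZVPD.

How far has the transfer gone at the saddle? Pd2-C5 is 2.31 Å in the first minimum, 2.16 Å in the transition structure and 2.04 Å in the second minimum. In the first minimum C5-B6 is 1.66 Å, at the transition state 1.98 Å. For the forming bond at the saddle point the guess came to 2.22 Å, 0.06 Å too long. The guess of 1.90 Å for the breaking bond at the saddle point lay 0.08 Å too short. At the transition state C5 stands opposite P1, and O3 opposite C4. In the first minimum the angle C4-Pd2-O3 is 175°, at the transition state 174°, in the second minimum 174°. And boron? B6-O3 measures 1.48 Å in the transition structure, against 1.56 Å in the first minimum and 1.40 Å in the second minimum. The sum of the three oxygen-boron-oxygen angles at B6 reads 341° in the transition state, against 329° in the first minimum and 360° in the second minimum. What of the bonds that stay on the metal? In the first minimum Pd2-O3 is 2.11 Å, at the saddle point 2.13 Å. Pd2-C4 is 1.99 Å in the first minimum, 1.99 Å at the transition state and 1.98 Å in the second minimum. Just this one step of the cycle was calculated.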